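The bonds to make and break stand in the drawn reaction, `N#Cc1cccc([C:6]#[N+:10][N-:7][C:4]2=[C:5]([CH3:3])CCC2)c1>>N#Cc1cccc(/[CH:6]=[N:10]/[N:7]=[C:4]2/CCC[C:5]2=[CH2:3])c1`: H3-C6 forms and H3-C3 breaks.

As drawn, from left to right, this step is a [1,6] shift of hydrogen from a methyl group, cis to the dipole on the far carbon of the vinyl group, to the nitrile carbon of an N-vinyl nitrile imine, giving an azine. This shift is one of two rival steps of this nitrile imine, and this calculation does not show it to beat the other, ring closure to a 4H-pyrazole.

What is the reactant? It is a neutral molecule with two formal charges, positive on N10 and negative on N7. C6 is joined to N10 by a triple bond and carries an aryl ring with a cyano group meta to C6. N7 is bonded to C4, a member of a five-membered carbocycle. C4 is double-bonded to its ring neighbour C5, and the other three ring atoms are methylene carbons. C5 carries the methyl carbon C3, which holds H3.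

Which bonds change their drawn order? N10-C6 drops to a double bond. C4-N7 rises to a double bond. C5-C4 drops to a single bond. C3-C5 rises to a double bond.

What does the product carry at the reacting atoms? C6 bears the former H3 and the aryl ring, and it is a methine carbon. C3 has kept two of its hydrogens and is a methylene end on C5, exocyclic to the five-membered carbocycle. N10 and N7 carry no formal charge in the product.

All barriers rest on electronic energies from B3LYP-D3(BJ)/def2-SVP; no structure was relaxed in a solvent model: each such model acts on the gas-phase geometries as they are; each barrier stands above the reactant at its lowest located minimum. This step's barrier stands at 25.2 kcal/mol in the gas phase and at 24.5 kcal/mol in a conductor-like polarizable continuum model of acetonitrile; the shift with the change of medium is -0.7 kcal/mol. Across the 99 steps counted in this class, this change of medium moves the barrier by -0.7 kcal/mol in the median; -1.1 kcal/mol to -0.3 kcal/mol covers eight of ten steps; this step, itself counted, lies within that span. With a further step of the class in view, the estimate of the barrier in the conductor-like model of acetonitrile is the value in the gas phase less 0.7 kcal/mol; the margin on that is 0.4 kcal/mol, the span's greatest distance from the median; what the margin covers is the shift's spread among the counted steps, not a model's error; at 0.4 kcal/mol the margin is over half of the median's 0.7 kcal/mol: the rule says which way the barrier shifts rather than how far. For the step at hand, 25.2 kcal/mol less 0.7 kcal/mol gives 24.5 kcal/mol, the very value computed in the conductor-like model of acetonitrile, to the tenth; had nothing been taken off, 0.7 kcal/mol would lie between the two.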